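Look at the reactant, `COc1ccccc1[C:9]1=[CH:5][C@@H:8](C)[N:6]=[N:4][CH2:3]1`, and ask what sits on its ring. You have a six-membered ring of four carbons and two nitrogens. C9 and C5 share the ring's carbon-carbon double bond, and N6 and N4 share its nitrogen-nitrogen double bond. What does each carbon carry? C9 bears the aryl group, a benzene ring with a methoxy group on the carbon beside the point of attachment. C5 carries one hydrogen. C8 carries a methyl group and one hydrogen, and it is a stereocentre. C3 is a methylene carbon, bonded to C9 and N4. And which carbons hold the two nitrogens? C8 holds N6, and C3 holds N4, so the nitrogen pair is flanked by the methyl-bearing carbon on one side and the methylene carbon on the other.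

Now you can write the whole step: `COc1ccccc1[C:9]1=[CH:5][C@@H:8](C)[N:6]=[N:4][CH2:3]1>>COc1ccccc1[C:9](/[CH:5]=[CH:8]/C)=[CH2:3].[N:6]#[N:4]`. As drawn, from left to right, this step is a retro-Diels-Alder loss of dinitrogen from a 3,6-dihydropyridazine to a diene.

What must you break? Two bonds break: C8-N6 and C3-N4. The ring opens at both of them, and the two nitrogens leave as one molecule, `[N:6]#[N:4]`, in which N4-N6 rises to a triple bond. What happens on the carbon side? C8-C5 rises to a double bond, C9-C3 rises to a double bond, and C5-C9 drops to a single bond. That gives you the open-chain diene `[CH2:3]=[C:9](/[CH:5]=[CH:8]/C)c1ccccc1OC`. Its new ends are a terminal methylene at C3 and a methyl-bearing carbon at C8, whose new double bond to C5 is drawn trans, and the aryl group stays on C9.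

Gas phase, electronic energies, barriers from the reactant at its lowest located minimum; the geometries come from B3LYP-D3(BJ)/def2-SVP. -1.7 kcal/mol: by so much this step's barrier moves from B3LYP-D3(BJ)/def2-SVP, 10.9 kcal/mol, to B3LYP-D3(BJ)/def2-TZVP, 9.2 kcal/mol. For that change the class's median is -1.7 kcal/mol over 326 steps computed alike; eight of ten lie between -2.0 kcal/mol and -1.2 kcal/mol; this step lies inside that span. A next step of this class computed alike: its barrier at B3LYP-D3(BJ)/def2-SVP plus the class's median, give or take 0.5 kcal/mol, is what to expect at B3LYP-D3(BJ)/def2-TZVP: it held in eight of ten or more of these steps. Tried on this step: 9.2 kcal/mol expected, 9.2 kcal/mol found at B3LYP-D3(BJ)/def2-TZVP: off by 0.0 kcal/mol, inside the allowance.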